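Start with what hangs on the reacting atoms in `C[C:3](=[CH:2][CH-:6][N+:7](c1c(F)c(F)c(F)c(F)c1F)=[CH2:4])[CH3:9]>>C[C:3](/[CH:2]=[CH:6]\[N:7](c1c(F)c(F)c(F)c(F)c1F)[CH3:4])=[CH2:9]`. The migrating hydrogen H9 sits on C9, a methyl carbon attached to C3. C3 also carries a second methyl group, unlabelled, and a double bond to C2. The receiving carbon C4 is a methylene end with two hydrogens of its own, double-bonded to N7. N7 bears the formal plus charge and a pentafluorophenyl ring, and its third neighbour is C6. C6 bears the formal minus charge and one hydrogen, and it links N7 to C2.

As drawn, from left to right, this step is a [1,6] shift of hydrogen from a methyl group, cis to the dipole on the far carbon of the vinyl group, to the methylene end of a vinyl azomethine ylide, giving an N-methyl-1-aminodiene.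

Read from end to end, the chain runs C9, C3, C2, C6, N7, C4, and H9 crosses from one end of it to the other: H9-C9 breaks and H9-C4 forms. Along the chain, C9-C3 rises to a double bond, C3-C2 drops to a single bond, C2-C6 rises to a double bond and N7-C4 drops to a single bond. New in the product: C9 is a terminal methylene on C3, C4 is a methyl group on N7, and C2-C6 is a double bond with C3 and N7 drawn cis across it. The formal charges on C6 and N7 are gone, and the molecule is drawn neutral.

Geometries from B3LYP-D3(BJ)/def2-SVP; on them electronic energies in the gas phase, barriers from the reactant at its lowest located minimum.

5.6 kcal/mol at B3LYP/def2-SVP, 4.0 kcal/mol at B3LYP-D3(BJ)/def2-SVP: this step's barrier moves by -1.6 kcal/mol between the two.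

Computed alike, 127 steps of its class show a median move of -1.5 kcal/mol; eight of ten of those steps lie between -2.2 kcal/mol and -0.2 kcal/mol: this step lies inside that span.

On a next step computed alike the B3LYP/def2-SVP barrier and the class's median together estimate the barrier that B3LYP-D3(BJ)/def2-SVP would give, allowance 1.3 kcal/mol: among the steps counted the allowance covered eight of ten or more.

By themselves this step's two barriers differ by 1.6 kcal/mol; with the median added the sum reads 4.1 kcal/mol and misses by 0.1 kcal/mol: within the allowance.

This step is one of the 127 steps counted.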